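To name the bonds that are made and broken by their labels, you need the labelled reaction: `[CH:5]#[N+:6][NH-:1].C[Si](C)(C)C[C:4]#[CH:2]>>C[Si](C)(C)C[c:4]1[cH:5][n:6][nH:1][cH:2]1`. As drawn, from left to right, this step is a 1,3-dipolar cycloaddition of a nitrile imine to an alkyne. The bonds that have to be made are C5-C4 and N1-C2. And which bond has to break outright? None, as drawn. Now take the two molecules in turn. What is the nitrile imine? It is a chain of three atoms: C5, N6 and N1. C5 is a carbon with one hydrogen, joined by a triple bond to N6, and N6 bears the formal positive charge. N1 bears the formal negative charge and one hydrogen. What is the alkyne? Its triple bond runs between C2 and C4. C2 is the terminal carbon and carries one hydrogen. C4 carries a methylene group, and that methylene group holds a trimethylsilyl group. What do you get? The product is a pyrazole, whose ring runs C4, C5, N6, N1, C2 and back to C4. In the Kekulé form of that ring, C5-N6 and C4-C2 are double bonds. One level serves throughout, B3LYP-D3(BJ)/def2-SVP, and the energies are electronic; each barrier stands above the separated molecules; the structures are the gas-phase ones throughout, and a solvent model is laid on them in single-point calculations. For this step the calculation gives a barrier of 7.9 kcal/mol in the gas phase and of 10.2 kcal/mol in a conductor-like polarizable continuum model of acetonitrile: a change of +2.3 kcal/mol. Looking at all 341 counted steps of this class, this change of medium moves the barrier by +2.1 kcal/mol in the median; +1.3 kcal/mol to +3.1 kcal/mol covers eight of ten steps; this step, itself counted, lies within that span. Should a further step of the class come up, the class's rule gives that step's barrier in the conductor-like model of acetonitrile as the one in the gas phase plus 2.1 kcal/mol, the margin being 1.0 kcal/mol, the span's greatest distance from the median; the margin is as wide as the shift scatters in the class and says nothing of a model's accuracy. On the present step 7.9 kcal/mol plus 2.1 kcal/mol comes out at 10.0 kcal/mol; the calculation in the conductor-like model of acetonitrile gives 10.2 kcal/mol, a distance of 0.2 kcal/mol, inside the margin; had nothing been added, 2.3 kcal/mol would lie between the two.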